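The step `C[S@:4]([CH2:9][CH3:2])=[N:6]C(=O)OC(F)F>>[CH2:2]=[CH2:9].C[S:4][NH:6]C(=O)OC(F)F` asks for one new bond and two broken ones: H2-N6 forms, and H2-C2 and C9-S4 break. C2-C9 rises to a double bond, and S4-N6 drops to a single bond. H2 starts on C2, the end carbon of the ethyl group, and C9, the carbon next to it, is the one bound to S4. The two carbons therefore leave S4 as an alkene, and H2 ends up on N6. S4 keeps its methyl group, and N6 keeps the carbonyl of the difluoromethyl ester group; both groups are drawn alike on the two sides. One molecule goes in and two come out.

The step drawn here, read from left to right, is a syn elimination of a sulfilimine over five centres, the nitrogen taking the beta hydrogen, giving an alkene and a sulfenamide.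

The saddle point of this step and the minima on both sides were optimised at B3LYP-D3(BJ)/def2-SVP in the gas phase; each further level is a single point on those structures. The drawing leaves several things open. How high does the saddle point stand above the reactant? How far does that height differ from one level to the next on the same structures? And is the energy of the step itself positive or negative at each level?

What follows is electronic energy at B3LYP-D3(BJ)/def2-SVP in the gas phase, with each barrier counted from the reactant at its lowest located minimum, wherever nothing else is named. The shifts come ahead of the barriers themselves. Keeping the basis set of the geometry's own level, from B3LYP-D3(BJ)/def2-SVP to B3LYP/def2-SVP//B3LYP-D3(BJ)/def2-SVP the barrier, counted from the reactant at its lowest located minimum, moves by 0.4 kcal/mol: the two values count as about the same; both barriers are in electronic energy in the gas phase. A new basis set comes next: from B3LYP-D3(BJ)/def2-SVP to B3LYP-D3(BJ)/def2-TZVP//B3LYP-D3(BJ)/def2-SVP the barrier, counted from the reactant at its lowest located minimum, rises by 5.4 kcal/mol; both barriers are in electronic energy in the gas phase. The next level has another functional and another basis set: from B3LYP-D3(BJ)/def2-SVP to ωB97M-V/def2-TZVP//B3LYP-D3(BJ)/def2-SVP the barrier, counted from the reactant at its lowest located minimum, rises by 10.9 kcal/mol; both barriers are in electronic energy in the gas phase. The remaining level has another functional on the original basis set: from B3LYP-D3(BJ)/def2-SVP to ωB97X-D/def2-SVP//B3LYP-D3(BJ)/def2-SVP the barrier, counted from the reactant at its lowest located minimum, rises by 4.2 kcal/mol; both barriers are in electronic energy in the gas phase.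

For the barriers themselves, keeping the structures of the saddle point and of the minima on both sides as B3LYP-D3(BJ)/def2-SVP gave them, the barrier in electronic energy above the reactant at its lowest located minimum in the gas phase is 22.9 kcal/mol at B3LYP-D3(BJ)/def2-SVP, 23.3 kcal/mol at B3LYP/def2-SVP, 28.3 kcal/mol at B3LYP-D3(BJ)/def2-TZVP, 33.8 kcal/mol at ωB97M-V/def2-TZVP and 27.1 kcal/mol at ωB97X-D/def2-SVP.

What of the two sides of the step, one molecule on the left and two on the right? The calculation assigns the step a reaction energy of -2.1 kcal/mol at B3LYP-D3(BJ)/def2-SVP in the gas phase, in electronic energy, between the separate, relaxed molecules of the two sides. Next, in the same order of levels, stands a reaction energy of -7.7 kcal/mol at B3LYP/def2-SVP//B3LYP-D3(BJ)/def2-SVP in the gas phase, in electronic energy, between the separate, relaxed molecules of the two sides. The single point with the new basis set yields a reaction energy of 1.6 kcal/mol at B3LYP-D3(BJ)/def2-TZVP//B3LYP-D3(BJ)/def2-SVP in the gas phase, in electronic energy, between the separate, relaxed molecules of the two sides. From the level with another functional and another basis set comes a reaction energy of 1.7 kcal/mol at ωB97M-V/def2-TZVP//B3LYP-D3(BJ)/def2-SVP in the gas phase, in electronic energy, between the separate, relaxed molecules of the two sides. The remaining single point yields a reaction energy of -3.4 kcal/mol at ωB97X-D/def2-SVP//B3LYP-D3(BJ)/def2-SVP in the gas phase, in electronic energy, between the separate, relaxed molecules of the two sides.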